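Which bonds have to be made and which broken, and between which labelled atoms, in `Fc1cccc([C:9]#[N+:4][O-:1])c1.C[C:3]1=[CH:5]C1>>C[C@@:3]12C[C@@H:5]1[C:9](c1cccc(F)c1)=[N:4][O:1]2`?

The step drawn here, read from left to right, is a 1,3-dipolar cycloaddition of a nitrile oxide to an alkene.

Two bonds form: C9-C5 and O1-C3. No bond breaks outright. C5-C3 drops to a single bond, and C9-N4, drawn triple on the left, is drawn double on the right.

What are the two molecules on the left? One is an aryl nitrile oxide, a chain of C9, N4 and O1 with a positive formal charge on N4 and a negative one on O1. The other is a cyclopropene whose double bond is C5-C3 and whose third ring atom is a methylene carbon.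

What stands on the right? A single neutral bicyclic molecule. O1, N4, C9, C5 and C3 make up a five-membered ring, and this ring shares C5-C3 with a three-membered ring.

What does each carbon of the new bonds bear? C9 bears a phenyl ring with fluorine meta to C9. C3 bears a methyl group, and C5 bears one hydrogen.

The comparison is of electronic energies in the gas phase; the two levels differ in how the energy is computed, not in the structures: the geometries are those of B3LYP-D3(BJ)/def2-SVP; reaction energies are differences between the separate, relaxed molecules of the two sides. This step's reaction energy reads -62.3 kcal/mol at B3LYP/def2-SVP and -69.0 kcal/mol at B3LYP-D3(BJ)/def2-SVP; the shift is -6.7 kcal/mol. Within the class, over 1,539 counted steps, the median shift is -7.3 kcal/mol and eight of ten fall between -8.8 kcal/mol and -5.9 kcal/mol; among those counted, this step lies inside that span. Given a further step of the class, the reaction energy at B3LYP-D3(BJ)/def2-SVP is estimated as the one at B3LYP/def2-SVP less 7.3 kcal/mol, allowing 1.5 kcal/mol, that span's farthest reach from its median; the margin tells how well the one level can stand in for the other in this class, not how accurate either is. On this step: -62.3 kcal/mol less 7.3 kcal/mol gives -69.6 kcal/mol, where B3LYP-D3(BJ)/def2-SVP gives -69.0 kcal/mol; the two values lie 0.6 kcal/mol apart, inside the margin. B3LYP-D3(BJ)/def2-SVP puts this step's reaction energy too high: on the same geometries ωB97M-V/def2-TZVP gives -76.0 kcal/mol.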